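I begin with the drawing: `C=C[CH2:10][n:11]1c(=O)o[c:7](-[c:6]2c3ccccc3[nH][cH:5]2)[c:4]1-[c:1]1[cH:3][nH]c2ccc[cH:8][c:9]21`. A neural network potential, OrbMol v2, supplied both geometries and energies. I walk it from the vinyl end. The vinyl group leads to a methylene carbon, the one carrying H10, and that carbon sits on N11. N11 belongs to a five-membered ring with a carbonyl carbon, a ring oxygen, C7 and C4. C7 carries one indole through C7-C6. C4 carries another indole through C4-C1. That bond is my moving part. What happens here is a biaryl-type turn through the plane. Of the four atoms beside the axis, N11 bears a methylene carbon, C7 bears an aryl ring, C9 belongs to a fused ring and C3 bears a hydrogen. I look at the indole on C1 once again. Its six-membered ring holds H8 on the carbon beside C9. Going through the plane brings N11 past C3 and C7 past C9. A second flat form, N11 beside C9, was left out.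

The forecaster, given only the drawing and the motion, saw a five-membered ring joined to a five-membered ring, whose wide exterior angles helped keep the neighbours apart, though both sides of the bond looked crowded. The meeting of the allyl methylene with H3 was judged tight, but the forecaster reasoned that turning the allyl group and splaying the bonds could ease it. The harder contact was taken to be H8, projected by the benzo ring, pressing against C7 and its attached carbon C6. The indole on C7 was therefore expected to turn nearly perpendicular to the oxazolone, offering H8 the face of that ring and not its edge, while C4-C1 and C7-C6 bent apart in plane. Conjugation between the electron-rich indole and the oxazolone seemed to offer only a little compensation at planarity, and the forecaster settled on a moderate barrier. The start was pictured as strongly twisted but short of perpendicular, with the two indoles partly stacked.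

Now I open the calculation. The potential was fitted to reproduce ωB97M-V/def2-TZVPD. I turn to the energy profile. The measure is electronic energy in the gas phase, the zero the starting minimum. The path demands a climb of 9.8 kcal/mol to the saddle point. Only one starting conformer was followed. The forecast of 13.0 kcal/mol for the barrier was 3.2 kcal/mol too high. The step ends 1.3 kcal/mol above its start. The profile also gives a barrier of 8.5 kcal/mol for the way back. I leave the energies and walk the geometry. I begin at the centre of the molecule. C4-C1 goes from 1.46 Å in the first minimum to 1.47 Å at the transition state and to 1.46 Å in the second minimum. I move outward to the atoms that meet. Where N11 passes C3, H10···H3 closes to 2.03 Å at the transition state. Where C7 passes C9, the nearest approach is C6···H8 at 2.31 Å. I look one bond further out. C7-C6 turns as well on the way. Last I take the angles. The torsion angle N11-C4-C1-C9 measures 177° at the transition state. The twist of one ring against the other moves from about 50° through 2° at the transition state to about 55°. The guess for the twist at the start, 55°, lay about 5° too wide.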